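`C[N:9](C)[C:5](=O)C[N:8]=[C:7](N)N`

The bonds N9-C7 and C5-N8 have to be made and the bond N9-C5 has to be broken in the step `C[N:9](C)[C:5](=O)C[N:8]=[C:7](N)N>>C[N:9](C)[C:7](N)(N)[N:8]1C[C:5]1=O`. The steps of its class are taken from two public data sets and computed anew: those in which the same pattern of bonds between the same elements forms, breaks and changes in order. The reactant `C[N:9](C)[C:5](=O)C[N:8]=[C:7](N)N` is a neutral open chain and holds no ring. One end of the chain is the dimethylamide group: N9 carries two methyl groups and is bonded to the carbonyl carbon C5. Besides N9 and the carbonyl oxygen, C5 bears a methylene carbon, and this methylene carbon joins C5 to N8. The other end is a guanidine unit, in which N8 is double-bonded to C7 and C7 carries two amino groups. N8 bears no hydrogen atom as drawn, and its neighbours are the methylene carbon and C7. In the step, N9 moves from C5 to C7, and N8 takes its place on C5. C7-N8 drops to a single bond. The methyl groups stay on N9, the amino groups stay on C7, and the carbonyl oxygen stays on C5. At the saddle point the reacting atoms N9, C5, N8 and C7 form a ring of four atoms. The product `C[N:9](C)[C:7](N)(N)[N:8]1C[C:5]1=O` holds a new ring of three atoms, made up of N8, the methylene carbon and C5, with C5 still a carbonyl carbon. C7 now bears four nitrogen atoms, N8, N9 and the two amino nitrogens, and no double bond. The geometries come from B3LYP-D3(BJ)/def2-SVP; the barriers, electronic energies in the gas phase, count from the minimum at the reactant end of the path. The barrier of this step: 74.2 kcal/mol at B3LYP/def2-SVP; 71.1 kcal/mol at B3LYP-D3(BJ)/def2-SVP; the move, -3.1 kcal/mol. Its class, 101 steps computed alike, has a median of -0.6 kcal/mol for that change, with eight of ten from -1.7 kcal/mol to +0.2 kcal/mol: this step lies under the lower end of that span. A next step of this class computed alike: its barrier at B3LYP/def2-SVP plus the class's median, give or take 1.1 kcal/mol, is what to expect at B3LYP-D3(BJ)/def2-SVP: it held in eight of ten or more of these steps. This step's own sum, 73.6 kcal/mol, misses its barrier at B3LYP-D3(BJ)/def2-SVP by 2.5 kcal/mol: more than the allowance; without the median added the miss is 3.1 kcal/mol; this step is itself among the 101 steps counted.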